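Let us put the two structures on the board and begin where the forecaster began. The forecaster thought of the step as a shift of an alkyl group onto a carbene carbon. Here is the reactant, `[H]/[O+]=[C-:4]\[O:6][CH2:1]C(O)C(O)O`, and here is the product, `OC(O)C(O)[CH2:1][C:4](O)=[O:6]`. As drawn, C4 sits between a hydroxy oxygen and O6, and O6 carries the methylene carbon C1. The bond C1-O6 breaks, the bond C1-C4 forms, and the three atoms C1, C4 and O6 make up a three-membered ring at the saddle point.

Now the reasoning toward the barrier. The forecaster reasoned that two oxygen neighbours would leave the carbene carbon comfortable, so that its drive to rearrange should be muted. It reasoned that a migrating carbon would bridge with poorer overlap than a hydrogen would. The forecaster judged that the hydroxylated chain beyond the migrating carbon would offer no help. The forecaster concluded that the climb should be a hard one despite a product that it expected to be much the more stable.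

Then the geometry. The forecaster pictured the migrating carbon roughly midway between the oxygen it leaves and the carbon it joins, with both contacts expected to be stretched beyond ordinary bonds. It thought that the energy released should push the saddle point toward the reactant side, but that the need to undo the old bond before the new one has strength would balance this. The saddle point was therefore expected to be central.

So we turn to the calculation, geometry before energy. At the reactant end the calculation gives a C1-O6 distance of 1.46 Å at the reactant end of the path, and at the other end it gives a C1-C4 distance of 1.51 Å at the product end of the path. At the saddle point we find 2.07 Å for C1-C4 and 1.98 Å for C1-O6 at the transition state. A word on the bookkeeping: the bond orders are of Wiberg's kind, in the IAO basis and the charges are IAO charges, at B3LYP-D3(BJ)/def2-SVP. With that in hand, the calculation gives a bond order of 0.37 for C1-C4 at the transition state and a bond order of 0.35 for C1-O6. The third edge of the ring shows a bond order of 1.44 for C4-O6. As for the whole change, on average the two forming and breaking bonds stand at 50% of their change in bond order. On the course of the path, the path has a single stage.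

Now we need an energy, and the convention comes with it: barriers are counted from the minimum at the reactant end of the path; unless something else is named they are given in electronic energy, in the gas phase, at M06-2X/def2-TZVP//B3LYP-D3(BJ)/def2-SVP. The calculation gives a 44.4 kcal/mol barrier in electronic energy above the minimum at the reactant end of the path at M06-2X/def2-TZVP//B3LYP-D3(BJ)/def2-SVP in the gas phase. Across the whole step it gives a reaction energy of -58.7 kcal/mol in electronic energy between the minima at the two ends of the path at M06-2X/def2-TZVP//B3LYP-D3(BJ)/def2-SVP in the gas phase.

We go through the items one at a time. On the carbon-carbon contact: the blind forecast of 2.00 Å for C1-C4 at the transition state came out 0.07 Å too short, which counts as a hit. On the carbon-oxygen contact: the forecast of 1.90 Å for C1-O6 came out 0.08 Å too short, which counts as a hit. On the place of the saddle point along the path: the blind forecast that the transition state would be central holds: the saddle point is central. On the height of the climb: the blind forecast of 40.0 kcal/mol for the barrier in electronic energy above the minimum at the reactant end of the path at M06-2X/def2-TZVP//B3LYP-D3(BJ)/def2-SVP in the gas phase came out 4.4 kcal/mol too low.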